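The bonds to be made and broken are named by the atom labels of the reaction: `O=[c:4]1[o:9][c:3](-c2ccc(-c3cccc(C(F)(F)F)c3)o2)[n:8][s:6]1>>O=[C:4]=[O:9].FC(F)(F)c1cccc(-c2ccc([C:3]#[N+:8][S-:6])o2)c1`. The step drawn here, read from left to right, is a loss of carbon dioxide from a 1,3,4-oxathiazol-2-one to a nitrile sulfide.

Two bonds break, C3-O9 and S6-C4, and no pair of atoms is newly joined on the product side. The reactant is a single neutral molecule built on a five-membered ring, in which C4 is bonded to O9 and S6, O9 to C3, C3 to N8, and N8 to S6. C4 carries a carbonyl oxygen outside the ring, and C3 is drawn with a double bond to N8. No hydrogen sits on any of the five ring atoms. The one substituent on the ring is a furan, joined to C3 through a carbon next to the furan oxygen. The other carbon next to that oxygen bears a phenyl ring, and a trifluoromethyl group stands meta to the furan on that phenyl ring.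

The product side holds two separate molecules. One is carbon dioxide, made up of C4, O9 and the former carbonyl oxygen, and in it C4-O9 rises to a double bond. The other molecule holds every remaining atom. In it, C3-N8 is drawn as a triple bond, with the furan as the only other neighbour of C3. S6 is a terminal atom whose one neighbour is N8. N8 bears a formal positive charge and S6 a formal negative charge, and the molecule as a whole is neutral.

The two levels differ in how the energy is computed, not in the structures: the geometries are those of B3LYP-D3(BJ)/def2-SVP; reaction energies are differences between the separate, relaxed molecules of the two sides; electronic energies in the gas phase are used throughout. This step's reaction energy reads 13.3 kcal/mol at B3LYP-D3(BJ)/def2-SVP and 11.1 kcal/mol at B3LYP-D3(BJ)/def2-TZVP: the reaction energy shifts by -2.2 kcal/mol. For this class (261 counted steps), the same change of level shifts the reaction energy by -2.9 kcal/mol in the median, by -3.2 kcal/mol to -2.2 kcal/mol in eight of ten; this step, one of those counted, lies at the upper end of that span. As to a further step of the class, the class's rule gives that step's reaction energy at B3LYP-D3(BJ)/def2-TZVP as the one at B3LYP-D3(BJ)/def2-SVP less 2.9 kcal/mol; 0.7 kcal/mol is the margin (how far that span reaches from its median); what the margin covers is the shift's spread among the counted steps, not the error of either level. Worked on this step, 13.3 kcal/mol less 2.9 kcal/mol makes 10.4 kcal/mol, against 11.1 kcal/mol at B3LYP-D3(BJ)/def2-TZVP; the two values lie 0.7 kcal/mol apart, inside the margin. This step's reaction energy is better taken from ωB97M-V/def2-TZVP, which on the same geometries gives +22.1 kcal/mol.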